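The bonds at stake stand in the labelled reaction `COC/[C:9](=[N:2]\C)[CH-:7][N+:1]#[C:6]c1ccccc1>>COC[c:9]1[n:2](C)[c:6](-c2ccccc2)[n:1][cH:7]1`. C6-N2 is the new bond: it joins the carbon C6, which carries the phenyl ring, to the nitrogen N2, which carries the methyl group. No bond is drawn as breaking. C7-C9 gains double-bond character. C9-N2 is drawn double in the reactant, C6-N1 is drawn triple there, and both stay inside the ring of the product. The product `COCc1cnc(-c2ccccc2)n1C` holds a five-membered ring. As drawn, from left to right, this step is a ring closure of a C-imidoyl nitrile ylide to an imidazole.

How high is the saddle point on this path? How many numbers can be called its barrier, and how far apart do they lie when the kind of energy, the method or the surrounding medium changes? Unless something else is named, barriers are counted from the reactant at its lowest located minimum and given in electronic energy, in the gas phase, at ωB97M-V/def2-TZVP//B3LYP-D3(BJ)/def2-SVP. The closure faces a 1.8 kcal/mol barrier at ωB97M-V/def2-TZVP//B3LYP-D3(BJ)/def2-SVP in the gas phase, in electronic energy, above the reactant at its lowest located minimum.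

Zero-point vibration is the next term to enter, and with it the closure has a 1.2 kcal/mol barrier at ωB97M-V/def2-TZVP//B3LYP-D3(BJ)/def2-SVP in the gas phase, in electronic energy with zero-point energy, above the reactant at its lowest located minimum. The enthalpy of activation is the difference in enthalpy between the saddle point and the reactant, each taken at the same temperature. For this step the calculation arrives at a 0.9 kcal/mol barrier at ωB97M-V/def2-TZVP//B3LYP-D3(BJ)/def2-SVP in the gas phase, in enthalpy, above the reactant at its lowest located minimum. On the level that supplied the structures, the barrier, counted from the reactant at its lowest located minimum, moves by 0.9 kcal/mol when enthalpy takes the place of electronic energy at B3LYP-D3(BJ)/def2-SVP in the gas phase: the two values count as about the same. Free energy is the next kind, and the harmonic treatment leaves a 1.3 kcal/mol barrier at ωB97M-V/def2-TZVP//B3LYP-D3(BJ)/def2-SVP in the gas phase, in free energy (harmonic, 1 atm), above the reactant at its lowest located minimum. Changing the standard state gives a 1.3 kcal/mol barrier at ωB97M-V/def2-TZVP//B3LYP-D3(BJ)/def2-SVP in the gas phase, in free energy (harmonic, 1 M), above the reactant at its lowest located minimum. Back on the level of the structures, the barrier, counted from the reactant at its lowest located minimum, moves by 0.5 kcal/mol when free energy (harmonic, 1 M) takes the place of electronic energy at B3LYP-D3(BJ)/def2-SVP in the gas phase: the two values count as about the same. Another treatment of the low modes yields a 1.4 kcal/mol barrier at ωB97M-V/def2-TZVP//B3LYP-D3(BJ)/def2-SVP in the gas phase, in free energy (low modes after Grimme, 1 atm), above the reactant at its lowest located minimum, and its counterpart at the other standard state is a 1.4 kcal/mol barrier at ωB97M-V/def2-TZVP//B3LYP-D3(BJ)/def2-SVP in the gas phase, in free energy (low modes after Grimme, 1 M), above the reactant at its lowest located minimum.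

Now the structures stay fixed and the electronic method changes. Keeping the structures of the saddle point and of the minima on both sides as B3LYP-D3(BJ)/def2-SVP gave them, the barrier in electronic energy above the reactant at its lowest located minimum in the gas phase is 1.9 kcal/mol at B3LYP-D3(BJ)/def2-SVP, 2.8 kcal/mol at B3LYP/6-31G(d), 2.6 kcal/mol at ωB97X-D/6-311+G(d,p), 1.9 kcal/mol at ωB97X-D/def2-SVP and 1.8 kcal/mol at ωB97M-V/def2-TZVP. Each alternative can be held against the level that supplied the geometries. The first comparison runs as follows in the molecule's case: from B3LYP-D3(BJ)/def2-SVP to B3LYP/6-31G(d)//B3LYP-D3(BJ)/def2-SVP the barrier, counted from the reactant at its lowest located minimum, moves by 0.9 kcal/mol: the two values count as about the same; both barriers are in electronic energy in the gas phase. Next, from B3LYP-D3(BJ)/def2-SVP to ωB97X-D/6-311+G(d,p)//B3LYP-D3(BJ)/def2-SVP the barrier, counted from the reactant at its lowest located minimum, moves by 0.7 kcal/mol: the two values count as about the same; both barriers are in electronic energy in the gas phase. Likewise, from B3LYP-D3(BJ)/def2-SVP to ωB97X-D/def2-SVP//B3LYP-D3(BJ)/def2-SVP the barrier, counted from the reactant at its lowest located minimum, moves by 0.0 kcal/mol: the two values count as about the same; both barriers are in electronic energy in the gas phase.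

A continuum around the molecule comes last, in two treatments for each of two solvents. For the saddle point of this closure, the barrier, counted from the reactant at its lowest located minimum, moves by 0.5 kcal/mol on the way from the gas phase into a conductor-like polarizable continuum model of toluene, at B3LYP-D3(BJ)/def2-SVP, in electronic energy: the two values count as about the same. With the other treatment of that solvent, the barrier, counted from the reactant at its lowest located minimum, moves by 0.5 kcal/mol on the way from the gas phase into the SMD (solvation model based on density) continuum model of toluene, at B3LYP-D3(BJ)/def2-SVP, in electronic energy: the two values count as about the same. Turning to the second solvent, the barrier, counted from the reactant at its lowest located minimum, moves by 0.9 kcal/mol on the way from the gas phase into a conductor-like polarizable continuum model of acetonitrile, at B3LYP-D3(BJ)/def2-SVP, in electronic energy: the two values count as about the same. In its other treatment, the barrier, counted from the reactant at its lowest located minimum, rises by 1.1 kcal/mol on the way from the gas phase into the SMD (solvation model based on density) continuum model of acetonitrile, at B3LYP-D3(BJ)/def2-SVP, in electronic energy.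

The closure ends in the ring. It has a -62.4 kcal/mol reaction energy at B3LYP-D3(BJ)/def2-SVP in the gas phase, in electronic energy, between the minima at the two ends of the path. It shows a -70.0 kcal/mol reaction energy at ωB97M-V/def2-TZVP//B3LYP-D3(BJ)/def2-SVP in the gas phase, in electronic energy, between the minima at the two ends of the path.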